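What sits on the reacting atoms? In `CC[C:5]#[N+:6][O-:9].C/[CH:2]=[CH:4]/[N+](=O)[O-]>>CC[C:5]1=[N:6][O:9][C@H:2](C)[C@H:4]1[N+](=O)[O-]` the left-hand molecule carries an ethyl group on C5, and O9 stands at the far end of the chain through N6. The second molecule has a nitro group on C4 and a methyl group on C2. In the product C5-C4 and O9-C2 are new bonds, and a five-membered ring closes.

The step drawn here, read from left to right, is a 1,3-dipolar cycloaddition of a nitrile oxide to an alkene.

What can be foreseen from that alone? The forecaster reasoned that the nitro group would polarize the alkene and leave C4 open to the carbon end of the dipole. The forecaster argued that such an electron-poor partner should lower the barrier. The forecaster reasoned that two sigma bonds would replace two pi bonds. It reasoned that the neutral ring would quench the charge separation of the dipole, and it expected a release of energy tempered a little by the lost conjugation of the alkene with the nitro group.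

Such expectations need a number, and a number needs a convention. The setting, unless another is named: electronic energy, ωB97M-V/def2-TZVP//B3LYP-D3(BJ)/def2-SVP, the gas phase, with a barrier measured from the separated molecules.

How high, then, is the saddle point? The calculation finds a barrier of 9.1 kcal/mol above the separated molecules, in electronic energy at ωB97M-V/def2-TZVP//B3LYP-D3(BJ)/def2-SVP in the gas phase. The blind forecast of 12.0 kcal/mol for the barrier in electronic energy above the separated molecules at ωB97M-V/def2-TZVP//B3LYP-D3(BJ)/def2-SVP in the gas phase was 2.9 kcal/mol too high.

But is bare electronic energy the quantity to quote? Vibrations enter next, and zero-point energy brings a barrier of 10.2 kcal/mol above the separated molecules, in electronic energy with zero-point energy at ωB97M-V/def2-TZVP//B3LYP-D3(BJ)/def2-SVP in the gas phase. Enthalpy shows a barrier of 9.5 kcal/mol above the separated molecules, in enthalpy at ωB97M-V/def2-TZVP//B3LYP-D3(BJ)/def2-SVP in the gas phase. The free energy of activation is the difference in free energy between the transition state and the chosen starting point, the quantity that enters a rate constant. Harmonic vibrations give a barrier of 23.3 kcal/mol above the separated molecules, in free energy (harmonic, 1 atm) at ωB97M-V/def2-TZVP//B3LYP-D3(BJ)/def2-SVP in the gas phase. Do the low modes alter that? Their treatment after Grimme leaves a barrier of 23.7 kcal/mol above the separated molecules, in free energy (low modes after Grimme, 1 atm) at ωB97M-V/def2-TZVP//B3LYP-D3(BJ)/def2-SVP in the gas phase. Does the standard state matter? The two counts become a barrier of 21.4 kcal/mol above the separated molecules, in free energy (harmonic, 1 M) at ωB97M-V/def2-TZVP//B3LYP-D3(BJ)/def2-SVP in the gas phase and a barrier of 21.9 kcal/mol above the separated molecules, in free energy (low modes after Grimme, 1 M) at ωB97M-V/def2-TZVP//B3LYP-D3(BJ)/def2-SVP in the gas phase.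

From where is all of this counted? Each figure so far starts at the separated molecules. The complex of the two partners, the minimum at the reactant end of the path, is a zero of its own. From there the calculation has a barrier of 17.5 kcal/mol above the complex of the two partners, in electronic energy at ωB97M-V/def2-TZVP//B3LYP-D3(BJ)/def2-SVP in the gas phase. The matching free-energy figure is a barrier of 19.2 kcal/mol above the complex of the two partners, in free energy (low modes after Grimme, 1 atm) at ωB97M-V/def2-TZVP//B3LYP-D3(BJ)/def2-SVP in the gas phase.

Where does the step lead, and what does arriving there release? The path ends at `CCC1=NO[C@H](C)[C@H]1[N+](=O)[O-]`. One figure is a reaction energy that comes to -31.0 kcal/mol between the minima at the two ends of the path, in electronic energy at B3LYP-D3(BJ)/def2-SVP in the gas phase. Another is a reaction energy that comes to -39.3 kcal/mol between the minima at the two ends of the path, in electronic energy at ωB97M-V/def2-TZVP//B3LYP-D3(BJ)/def2-SVP in the gas phase. A third is a reaction energy that comes to -47.7 kcal/mol between the separate, relaxed molecules of the two sides, in electronic energy at ωB97M-V/def2-TZVP//B3LYP-D3(BJ)/def2-SVP in the gas phase. On the energy released: the blind forecast of -42.0 kcal/mol for the reaction energy in electronic energy between the separate, relaxed molecules of the two sides at ωB97M-V/def2-TZVP//B3LYP-D3(BJ)/def2-SVP in the gas phase was 5.7 kcal/mol too high.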